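Read the two molecules as drawn. In `CC(=O)[C:8]#[N+:1][O-:5]` an acetyl group sits on C8, and the chain C8, N1, O5 carries a formal positive charge on N1 and a negative one on O5. In `C[C:4](C#N)=[CH2:6]` C4 bears a methyl group and a cyano group, while C6 is a bare methylene end.

Which bonds must change? C8-C6 forms and O5-C4 forms, so a ring closes in `CC(=O)[C:8]1=[N:1][O:5][C@:4](C)(C#N)[CH2:6]1`. C6-C4 drops to a single bond, and C8-N1 drops from a triple to a double bond. At the saddle point the reacting atoms form a ring of five atoms.

How high should the climb be? The forecaster reasoned that the acetyl group pulls electron density from the dipole and that the cyano group does the same to the alkene. With both partners depleted, it expected a frontier-orbital match short of ideal. The forecaster judged that nitrile oxides are nonetheless reactive dipoles. The methyl group on C4 was expected to cost something at the forming carbon-oxygen bond.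

How much energy should be set free? The forecaster argued that two pi bonds are traded for two sigma bonds, which should release energy. Against this it expected the alkene to give up its conjugation with the cyano group, and it thought that new conjugation with the acetyl group would partly compensate.

Before any value, the convention: what follows is electronic energy at ωB97M-V/def2-TZVP on geometries from B3LYP-D3(BJ)/def2-SVP in the gas phase wherever nothing else is named, with each barrier counted from the separated molecules.

For the bare saddle point the calculation finds a barrier in electronic energy above the separated molecules at ωB97M-V/def2-TZVP//B3LYP-D3(BJ)/def2-SVP in the gas phase that comes to 9.9 kcal/mol. The blind forecast of 12.5 kcal/mol for the barrier in electronic energy above the separated molecules at ωB97M-V/def2-TZVP//B3LYP-D3(BJ)/def2-SVP in the gas phase lies 2.6 kcal/mol over the calculated value.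

On the energy of the whole step, the blind forecast of -43.0 kcal/mol for the reaction energy in electronic energy between the separate, relaxed molecules of the two sides at ωB97M-V/def2-TZVP//B3LYP-D3(BJ)/def2-SVP in the gas phase lies 7.2 kcal/mol over the calculated value.

What does vibration add? Going from electronic energy to electronic energy with zero-point energy at B3LYP-D3(BJ)/def2-SVP in the gas phase moves the barrier, counted from the separated molecules, by 0.5 kcal/mol, which counts as about the same. One kind further, going from electronic energy to enthalpy at B3LYP-D3(BJ)/def2-SVP in the gas phase moves the barrier, counted from the separated molecules, by 0.3 kcal/mol, which counts as about the same.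

What of the free energy? Going from electronic energy to free energy (harmonic, 1 atm) at B3LYP-D3(BJ)/def2-SVP in the gas phase raises the barrier, counted from the separated molecules, by 12.7 kcal/mol. With the low modes treated differently, the same saddle point has a barrier in free energy (low modes after Grimme, 1 atm) above the separated molecules at ωB97M-V/def2-TZVP//B3LYP-D3(BJ)/def2-SVP in the gas phase that comes to 23.4 kcal/mol.

Which standard state applies? For a dissolved species the standard state of a free energy is a fixed concentration of one mole per litre, where a gas has a fixed pressure of one atmosphere. In that convention the harmonic treatment yields a barrier in free energy (harmonic, 1 M) above the separated molecules at ωB97M-V/def2-TZVP//B3LYP-D3(BJ)/def2-SVP in the gas phase that comes to 20.8 kcal/mol.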